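Start with what you can read off the two ethers as drawn, `[CH2:8]=[CH:3][C@H:6]([O:1][C:4](=[CH2:2])C)C(C)(C)C` and `[CH2:8]=[CH:3][C@@H:6]([O:1][C:4](=[CH2:2])C)c1cccnc1`. In each of them O1 links C6 to C4. C4 carries a methyl group and the methylene end C2, and C6 carries the vinyl unit made of C3 and C8. What differs between the two? Just one group on C6: a tert-butyl group in one member, a 3-pyridyl ring in the other.

Where does that group sit relative to the reacting atoms? Directly on one of them. O1-C6 breaks, so C6 is the carbon that loses its bond to oxygen. At the other end of the chain the new bond C2-C8 forms, C4-O1 rises to a double bond, and C6-C3 rises to a double bond as well, while C2-C4 and C3-C8 drop to single bonds. The six reacting atoms form a ring at the transition state, a boat in both members.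

What might you predict from the structures alone? The forecaster reasoned that the ring would conjugate with the developing C6-C3 double bond. It expected the tert-butyl group to offer no such conjugation. It also expected that group to carry an extra cost in the compact boat. The forecaster concluded that the 3-pyridyl member would have the lower barrier and guessed a size for the gap.

Energies are given in electronic energy at ωB97M-V/def2-TZVP//B3LYP-D3(BJ)/def2-SVP in the gas phase, unless something else is named, and a barrier is counted from the reactant at its lowest located minimum. The blind forecast that the 3-pyridyl member would have the lower barrier holds: the barrier in electronic energy above the reactant at its lowest located minimum at ωB97M-V/def2-TZVP//B3LYP-D3(BJ)/def2-SVP in the gas phase for the 3-pyridyl member, 34.7 kcal/mol, is lower than that for the tert-butyl member, 39.2 kcal/mol. Now the size of the gap: the blind forecast of 3.0 kcal/mol for the gap by which the 3-pyridyl member would lie below the other, both barriers taken in electronic energy above the reactant at its lowest located minimum at ωB97M-V/def2-TZVP//B3LYP-D3(BJ)/def2-SVP in the gas phase, came out 1.5 kcal/mol too small, which counts as a hit. With the tert-butyl group swapped for the 3-pyridyl ring on C6, the barrier in electronic energy above the reactant at its lowest located minimum at ωB97M-V/def2-TZVP//B3LYP-D3(BJ)/def2-SVP in the gas phase of the 3-pyridyl member lies 4.5 kcal/mol below that of the tert-butyl member. What does the method used for the geometries give for the same pair? The barrier in electronic energy above the reactant at its lowest located minimum at B3LYP-D3(BJ)/def2-SVP in the gas phase for the 3-pyridyl member, 27.7 kcal/mol, is lower than that for the tert-butyl member, 32.2 kcal/mol.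

Now look inside the two transition states. Which bond do you ask about next? The one at the carbon that carries the group, O1-C6. By bond order is meant the Wiberg bond order in the IAO basis, at B3LYP-D3(BJ)/def2-SVP. The optimised structures have 2.42 Å for C2-C8 and 2.00 Å for O1-C6 at the transition state of the tert-butyl member, and beside it 2.49 Å for C2-C8 and 1.97 Å for O1-C6 at the transition state of the 3-pyridyl member. The two members are about the same in the O1-C6 distance, the share of its change in bond order that C2-C8 has made and the share of its change in bond order that O1-C6 has made, all at the transition state.

How do the two bonds stand against each other inside each member? At the transition state of the tert-butyl member, C2-C8 is less advanced than O1-C6, and O1-C6 is further along than C2-C8 at the transition state of the 3-pyridyl member. And where does each saddle point sit on its path? The transition state is central in both members. Where does the step end? The reaction energy in electronic energy between the separate, relaxed molecules of the two sides at ωB97M-V/def2-TZVP//B3LYP-D3(BJ)/def2-SVP in the gas phase for the 3-pyridyl member, -20.8 kcal/mol, is lower than that for the tert-butyl member, -15.6 kcal/mol.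

Now the forming bond: C2-C8 at the transition state of the tert-butyl member, 2.42 Å, is shorter than that bond at the transition state of the 3-pyridyl member, 2.49 Å. And the C2-C8 distance at the transition state, does it go along with the barrier in this pair?

In this pair the lower barrier in electronic energy above the reactant at its lowest located minimum at ωB97M-V/def2-TZVP//B3LYP-D3(BJ)/def2-SVP in the gas phase goes with the longer C2-C8 distance at the transition state.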